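In `C[N:6]1[C:2](=O)[N:8]1[CH3:7]>>C[N:6]([N:8]=[C:2]=O)[CH3:7]`, where C7-N6 has to be made, C7-N8 and N6-C2 have to be broken and N8-C2 gains double-bond character, how far does the barrier of this step differ between two kinds of calculation, does the step go with its class, and what is to be allowed for on a next step of that class? A class here gathers steps in which the same bonds change; in this step a carbon-nitrogen bond forms, two carbon-nitrogen bonds break and a carbon-nitrogen single bond becomes a double bond; its fellow members are steps that start from one molecule, from a public data set, recomputed here. In the steps of one class the same bonds change and the same ones share an atom; the members have at most 10 non-hydrogen atoms. The reactant is a diaziridinone: a three-membered ring of N6, C2 and N8, with a carbonyl oxygen on C2 and a methyl group on each nitrogen. C7 is the methyl carbon on N8, and the methyl group on N6 carries no label. The methyl group of C7 passes from N8 to N6, and the ring opens at the bond between N6 and the carbonyl carbon. At the saddle point the reacting atoms form a ring of four atoms: C7, N6, C2 and N8. The product is an isocyanate: N6 now bears two methyl groups and N8, N8 has lost its methyl group, and C2 stands between two double bonds, one to N8 and one to oxygen. The geometries come from B3LYP-D3(BJ)/def2-SVP; the barriers, electronic energies in the gas phase, count from the minimum at the reactant end of the path. 73.7 kcal/mol at B3LYP-D3(BJ)/def2-SVP, 71.9 kcal/mol at ωB97M-V/def2-TZVP: this step's barrier moves by -1.8 kcal/mol between the two. Its class, 162 steps computed alike, has a median of +0.1 kcal/mol for that change, with eight of ten from -2.4 kcal/mol to +4.5 kcal/mol: this step lies inside that span. In the median the class hardly moves, by +0.1 kcal/mol: what matters is the allowance; for a next step of this class computed alike, add the class's median to its barrier at B3LYP-D3(BJ)/def2-SVP and allow 4.4 kcal/mol either way for the barrier at ωB97M-V/def2-TZVP: it held in eight of ten or more of these steps. This step's own barriers, 73.7 kcal/mol at B3LYP-D3(BJ)/def2-SVP and 71.9 kcal/mol at ωB97M-V/def2-TZVP, differ by 1.8 kcal/mol; adding the median gives 73.8 kcal/mol and leaves 1.9 kcal/mol: within the allowance; here the barrier at B3LYP-D3(BJ)/def2-SVP taken as it is lies nearer than the sum. This step is itself among the 162 steps counted.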